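Let us put the step on the board, with the substrate on the left beside the cyclohexyl nitrile oxide: `c1(c(C(=O)O)cccc1)C(=O)OCC(=C)[C@@H]1CC[C@@](C)([CH:4]=[CH2:9])[C@H](C(=C)C)C1.C1([C:7]#[N+:1][O-:5])CCCCC1>>[C:7]1(C2CCCCC2)=[N:1][O:5][C@H:4]([CH2:9]1)[C@@]1(CC[C@@H](C(COC(=O)c2c(cccc2)C(=O)O)=C)C[C@H]1C(=C)C)C`. Read left to right, the step is a cycloaddition of a nitrile oxide to a terminal alkene.

The forecaster reasoned that both new bonds would form in one step but at unequal rates. The forecaster was given the drawings, the changing bonds, the method and what was asked, but no number. It reasoned that so strongly exothermic a step should have an early transition state close to the reactants. The forecaster expected the C9-C7 bond to be further along than C4-O5. The forecaster argued that the quaternary neighbour of C4 should keep O5 further away. The forecaster expected both distances to be a little longer than with an unhindered alkene, and it expected C4-O5 to be the longer of the two.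

For the barrier the forecaster reasoned from the parent reaction of a nitrile oxide with ethylene. The forecaster judged that the electronic effects of the alkyl group and the cyclohexyl group would be small. The forecaster thought the quaternary centre next to C4 would add only a limited penalty, since the oxygen end of the dipole is slim and its bond should be long at the transition state. It reasoned that attraction between the cyclohexyl group and the large skeleton should offset that penalty and should lower the barrier a little. The forecaster expected the remote half-ester and the isopropenyl group to play little direct role.

Now we turn to the calculation. A neural network potential named OrbMol v2 provided both geometries and energies. The potential mimics ωB97M-V/def2-TZVPD. A small network trained on like steps at the potential's target DFT level corrected geometries and energies alike. The measure is gas-phase electronic energy, from the separate molecules. For the step as a whole we have a reaction energy of -50.8 kcal/mol between the separate, relaxed molecules of both sides. And how high is the saddle point? The computation returns an 11.8 kcal/mol barrier. The blind forecast of 12.0 kcal/mol for the barrier proved 0.2 kcal/mol too high. The barrier belongs to one initial conformer.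

Next we ask how far the bonds have changed. Charges and Wiberg bond orders stem from GFN2-xTB. The two new bonds appear as a C9-C7 bond order of 0.27 at the transition state and a C4-O5 bond order of 0.17. The drawn bonds of the reacting atoms stand at a C9-C4 bond order of 1.70, a C7-N1 bond order of 2.11 and an N1-O5 bond order of 1.35. Between the two molecules, the substrate has given up electron density at the saddle point, and the cyclohexyl nitrile oxide has taken up electron density at the transition state.

Now we write the distances on the board. For the new carbon-carbon bond we set a C9-C7 distance of 1.50 Å at the product end beside C9-C7 measuring 2.15 Å in the transition structure. The forecast of 2.21 Å for C9-C7 ended up 0.06 Å too long. For the new carbon-oxygen bond we set a C4-O5 distance of 1.45 Å at the product end of the path beside C4-O5 at 2.37 Å at the saddle point. The forecast of 2.40 Å for C4-O5 ended up 0.03 Å too long.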